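`[N-:4]=[N+:7]=[O:5].C[C:6]#[C:2]c1ccco1`

No bond is drawn as breaking in this case, and two bonds have to be made, O5-C6 and N4-C2. The whole change, labels included, is `[N-:4]=[N+:7]=[O:5].C[C:6]#[C:2]c1ccco1>>C[c:6]1[o:5][n:7][n:4][c:2]1-c1ccco1`. The step drawn here, read from left to right, is a 1,3-dipolar cycloaddition of nitrous oxide to an alkyne.

Take the structures in turn. In the left-hand molecule, `[N-:4]=[N+:7]=[O:5]`, N7 stands in the middle, double-bonded to N4 on one side and to O5 on the other; N4 carries the formal negative charge and N7 the formal positive one. In the other molecule, `C[C:6]#[C:2]c1ccco1`, C6 and C2 are joined by a triple bond; C6 bears the methyl group and C2 the furan ring. The new links run from O5 to C6 and from N4 to C2. In `C[c:6]1[o:5][n:7][n:4][c:2]1-c1ccco1` the atoms C6, O5, N7, N4 and C2 make up a five-membered ring, with O5 between C6 and N7 and N4 between N7 and C2. O5-N7, N7-N4 and C6-C2 are links of that ring as well. The methyl group stays on C6 and the furan ring on C2.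

The energy along the way and the place of the transition state lie outside what a drawing gives; for those this discussion turns to the calculation. Here the level is B3LYP-D3(BJ)/def2-SVP in the gas phase, energies are told in electronic energy and a barrier is measured from the complex of the two partners, save where something else is named. Bond orders are Wiberg bond orders in the IAO basis.

The atoms to watch along the path are O5 with C6, and N4 with C2. 4% into the stretch of the path in which the bonds change, the electronic energy at B3LYP-D3(BJ)/def2-SVP in the gas phase stands at 19.5 kcal/mol above the complex of the two partners; O5-C6 is 2.42 Å long (bond order 0.07), N4-C2 is 2.38 Å long (0.08).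

Where does the transition state lie in that stretch? The transition state comes at 32% of the stretch of the path in which the bonds change.

How high does it stand? The calculation places it at a 27.4 kcal/mol barrier at B3LYP-D3(BJ)/def2-SVP in the gas phase, in electronic energy, above the complex of the two partners. Beside that stands a 31.1 kcal/mol barrier at ωB97M-V/def2-TZVP//B3LYP-D3(BJ)/def2-SVP in the gas phase, in electronic energy, above the complex of the two partners.

How far have the forming bonds come at the transition state? Early or late is judged here by the bond orders: on average the two forming bonds have come 26% of their way at the transition state (early under 40%, late over 60%), which makes it early; the place on the way, in per cent of the stretch, is a second measure. The path has a single stage.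

Beyond the transition state, the eye returns to O5 and C6, and to N4 and C2. 99% into the stretch of the path in which the bonds change, the electronic energy at B3LYP-D3(BJ)/def2-SVP in the gas phase stands at 30.2 kcal/mol below the complex of the two partners; O5-C6 is 1.40 Å long (bond order 1.09), N4-C2 is 1.42 Å long (1.16). The path goes on beyond the point at 99% of that stretch: the energy there is still 10.9 kcal/mol above the minimum at the product end of the path. The calculation gives a -41.1 kcal/mol reaction energy at B3LYP-D3(BJ)/def2-SVP in the gas phase, in electronic energy, between the minima at the two ends of the path.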